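`FC(F)(F)[C:3]([CH:9]=[C:7]=[O:8])=[O:5].FC(F)(F)[C:10]#[CH:1]`

Which bonds have to be made and broken, O5-C10 and C7-C1 among them, in `FC(F)(F)[C:3]([CH:9]=[C:7]=[O:8])=[O:5].FC(F)(F)[C:10]#[CH:1]>>FC(F)(F)[c:3]1[cH:9][c:7](=[O:8])[cH:1][c:10](C(F)(F)F)[o:5]1`?

As drawn, from left to right, this step is a [4+2] cycloaddition of an alpha-oxoketene with an alkyne to a 4H-pyran-4-one.

What is each molecule? The left side holds two. `[O:8]=[C:7]=[CH:9][C:3](=[O:5])C(F)(F)F` is the alpha-oxoketene: C3 is a carbonyl carbon, double-bonded to O5 and carrying a trifluoromethyl group; it is joined to C9, a carbon with one hydrogen; C9 is double-bonded to the ketene carbon C7, which is double-bonded to O8. `[CH:1]#[C:10]C(F)(F)F` is the alkyne: C10 and C1 share a triple bond, C10 carries a trifluoromethyl group and C1 carries a hydrogen. The right side holds one molecule, `O=c1cc(C(F)(F)F)oc(C(F)(F)F)c1`, a six-membered ring with one oxygen among its members and a carbonyl group on the ring.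

Which bonds are new? Two bonds form. O5-C10 is a new bond from the carbonyl oxygen of the oxoketene to the alkyne carbon with the trifluoromethyl group. C7-C1 is the other new bond, from the ketene carbon to the alkyne carbon with the hydrogen.

Which bonds are gone? No pair of atoms bonded on the left comes apart on the right, and no atom leaves its partner. What is lost is multiple bonding as drawn: O5-C3 drops to a single bond, C9-C7 drops to a single bond, and the triple bond C10-C1 becomes a double bond. C3-C9 rises to a double bond.

What sits at the ring atoms on the right? C3 and C10 each bear a trifluoromethyl group, one on either side of O5. C9 and C1 each bear a hydrogen, one on either side of C7, which bears O8.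

Electronic energies in the gas phase are used throughout; each reaction energy is taken between the separate, relaxed molecules of the two sides; one set of geometries, optimised at B3LYP-D3(BJ)/def2-SVP, serves both levels. This step's reaction energy is -64.4 kcal/mol at B3LYP-D3(BJ)/def2-SVP and -58.3 kcal/mol at ωB97M-V/def2-TZVP: the reaction energy shifts by +6.1 kcal/mol. For this class (277 counted steps), the shift has a median of +6.0 kcal/mol, eight of ten from +4.5 kcal/mol to +7.2 kcal/mol; this step, one of those counted, lies inside that span. As to a further step of the class, the estimate of the reaction energy at ωB97M-V/def2-TZVP is the value at B3LYP-D3(BJ)/def2-SVP plus 6.0 kcal/mol; 1.5 kcal/mol is the margin, as far as that span reaches from the median; that margin is on the change of level alone. This step by the rule: -64.4 kcal/mol plus 6.0 kcal/mol comes to -58.4 kcal/mol, against -58.3 kcal/mol at ωB97M-V/def2-TZVP; the two values lie 0.1 kcal/mol apart, inside the margin.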